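Look at the starting molecule with me, `C[N:1](/[N:7]=[CH:5]/N)[CH2:8]C`. N1 is an amine nitrogen that carries a methyl group, the ethyl group through its methylene carbon C8, and the neighbouring nitrogen N7. N7 is drawn with a double bond to C5, and C5 bears an amino group and the hydrogen H5. Those are all the atoms you need.

Now the products. One is ethane, `C[CH3:8]`, the other is `C/[N:1]=[N:7]/[C-:5]=[NH2+]`. What must happen to get there? C8-N1 breaks, so the ethyl group leaves its nitrogen. C5-H5 breaks, and C8-H5 forms, so the hydrogen of C5 ends up on the departing carbon. In the drawing of the second product N1-N7 rises to a double bond, N7-C5 drops to a single bond, the bond from C5 to the amino nitrogen rises to a double bond, C5 is left with a formal negative charge, and the amino nitrogen beside it has a formal positive charge.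

That leaves you with questions the drawings cannot answer. Where on the path does the transition state lie? Do the three bonds change in one go or in separate stages? Which bond has come further at the top? And how high is the top?

Two conventions, then we walk. On the bonds, the bond orders are of Wiberg's kind, in the IAO basis. On the energies, what follows is electronic energy at B3LYP-D3(BJ)/def2-SVP in the gas phase wherever nothing else is named, with each barrier counted from the minimum at the reactant end of the path.

Start in the middle of the stretch and watch the ethyl carbon, its nitrogen and the hydrogen on C5. The calculation finds that at 50% of the stretch of the path in which the bonds change the electronic energy at B3LYP-D3(BJ)/def2-SVP in the gas phase is 68.7 kcal/mol above the minimum at the reactant end of the path, with C8-H5 at 1.86 Å (bond order 0.11), C5-H5 at 1.11 Å (0.83), C8-N1 at 2.41 Å (0.55).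

Where is the saddle point from here? In the computed path the transition state comes at 65% of the stretch of the path in which the bonds change. Is that an early or a late place for it? Judged by how far the bond changes have come, the transition state is central.

What is the top worth in energy? The path's own answer is a 72.2 kcal/mol barrier in electronic energy above the minimum at the reactant end of the path at B3LYP-D3(BJ)/def2-SVP in the gas phase. A single-point energy on the same geometries yields an 81.4 kcal/mol barrier in electronic energy above the minimum at the reactant end of the path at ωB97M-V/def2-TZVP//B3LYP-D3(BJ)/def2-SVP in the gas phase.

Now the question about the bonds at the top. Compare the bond to nitrogen with the new bond to hydrogen: at the transition state, C8-N1 is further along than C8-H5. Compare it with the old bond to hydrogen: C8-N1 is further along than C5-H5 at the transition state.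

And is there a pause anywhere, a stretch where one bond is done and the others wait? Along the path the bonds change in one stage.

Finally go to the product end and look at the same three distances once again, asking where H5 now sits and where C8 stands relative to N1. There, at 98% of the stretch of the path in which the bonds change the electronic energy at B3LYP-D3(BJ)/def2-SVP in the gas phase is 49.5 kcal/mol above the minimum at the reactant end of the path, with C8-H5 at 1.10 Å (bond order 0.90), C5-H5 at 1.86 Å (0.07), C8-N1 at 2.74 Å (0.03).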